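`C[SiH:6](C)[CH2:4]/[CH:9]=[CH:7]/c1cccc(Cl)c1`

One group separates the two silanes: C7 carries a 3-chlorophenyl group in `C[SiH:6](C)[CH2:4]/[CH:9]=[CH:7]/c1cccc(Cl)c1` and a tert-butyl group in `C[SiH:6](C)[CH2:4]/[CH:9]=[CH:7]/C(C)(C)C`. Everything else is shared, a dimethylsilyl group on the methylene carbon C4 and a double bond between C9 and C7. In the step, silicon moves from one end of the three-carbon unit to the other, shown here for the 3-chlorophenyl member: `C[SiH:6](C)[CH2:4]/[CH:9]=[CH:7]/c1cccc(Cl)c1>>C[SiH:6](C)[C@@H:7](c1cccc(Cl)c1)[CH:9]=[CH2:4]`. Si6-C7 forms, Si6-C4 breaks, C4-C9 rises to a double bond and C9-C7 drops to a single bond. The varied group stands directly on C7, an atom that gains a bond, and two bonds from C4, the far end of the unit.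

Several questions are open. How high is the barrier with each group? Does the group on C7 touch only the bond made at that carbon, or does it reach the bond broken at C4? Where on the path does the transition state lie, and does the step end at the same energy with both groups?

Energies come first. Barriers are counted from the reactant at its lowest located minimum; unless something else is named they are given in electronic energy, in the gas phase, at ωB97M-V/def2-TZVP//B3LYP-D3(BJ)/def2-SVP. In the calculation, from the tert-butyl member to the 3-chlorophenyl member the barrier in electronic energy above the reactant at its lowest located minimum at ωB97M-V/def2-TZVP//B3LYP-D3(BJ)/def2-SVP in the gas phase goes down by 2.6 kcal/mol, from 49.9 kcal/mol to 47.3 kcal/mol.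

Each member has its own transition state to inspect, and the two silicon-carbon bonds are taken one at a time. Bond orders are Wiberg bond orders in the IAO basis, at B3LYP-D3(BJ)/def2-SVP. The bond at the carbon bearing the group comes up for inspection now: the two members are about the same in the Si6-C7 distance and the share of its change in bond order that Si6-C7 has made, all at the transition state. As for the place on the path, the transition state is central in both members.

Attention then moves to the breaking bond at the far end of the unit. For its distance, Si6-C4 at the transition state of the tert-butyl member, 2.33 Å, is shorter than that bond at the transition state of the 3-chlorophenyl member, 2.49 Å. For its bond order, the share of its change in bond order that Si6-C4 has made at the transition state of the 3-chlorophenyl member, 81%, is larger than that at the transition state of the tert-butyl member, 74%.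

Each member can also be read on its own. Si6-C7 at the transition state of the tert-butyl member, 2.36 Å, and Si6-C4, 2.33 Å, are about the same, and at the transition state of the tert-butyl member, Si6-C4 is further along than Si6-C7. Turning to the other group, Si6-C7 at the transition state of the 3-chlorophenyl member, 2.39 Å, is shorter than Si6-C4, 2.49 Å, and at the transition state of the 3-chlorophenyl member, Si6-C4 is further along than Si6-C7.

Both products have Si6 on C7 and a terminal double bond between C9 and C4. For the end of the step, the reaction energy in electronic energy between the separate, relaxed molecules of the two sides at ωB97M-V/def2-TZVP//B3LYP-D3(BJ)/def2-SVP in the gas phase for the tert-butyl member, 4.0 kcal/mol, and that for the 3-chlorophenyl member, 3.6 kcal/mol, are about the same.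

Does the barrier go along with the Si6-C4 distance at the transition state?

In this pair the lower barrier in electronic energy above the reactant at its lowest located minimum at ωB97M-V/def2-TZVP//B3LYP-D3(BJ)/def2-SVP in the gas phase goes with the longer Si6-C4 distance at the transition state.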